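Put this step on the board and read it with me: `COC(=O)[C:3](/[CH:2]=[CH:9]/OC)=[N+:1]=[N-:6]>>COC(=O)[C:3]1=[CH:2][C@@H:9](OC)[N:6]=[N:1]1`. The forecaster pictured a chain that already holds its electrons spread out, in a dipolar form, from N6 through N1 and C3 to C2 and C9. It reasoned that these electrons would shift over the whole chain in a single event.

What can you read off the drawing yourself? C3 carries the ester group and the diazo group, and it is joined to C2. C2 is double-bonded to C9, and the methoxy group stands on C9. The new bond C9-N6 forms, and the open chain becomes a ring. The product is drawn with a five-membered ring that holds two nitrogens. The step drawn here, read from left to right, is a 1,5-electrocyclisation of a vinyldiazo compound to a 3H-pyrazole.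

What about the groups? The forecaster argued that the ester on C3 should make the diazo unit unusually stable in the reactant, which would raise the price of disturbing it. The methoxy group on C9 was thought to make that carbon less electrophilic toward the incoming nitrogen. The forecaster reasoned that the same group should also stabilise positive character developing at C9. How high, then, is the barrier? The forecaster concluded that the stabilised diazo ester should push the barrier up. The forecaster guessed a definite figure for it.

And the transition state? The forecaster expected the new C9-N6 bond to be partly formed but still long at that point, since the electrons would be moving over the whole chain. It reasoned that the bond would sit midway between the reactant approach distance and the final single bond, and that the transition state would be central.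

Now you can open the calculation. Energies are given in electronic energy at ωB97M-V/def2-TZVP//B3LYP-D3(BJ)/def2-SVP in the gas phase, unless something else is named, and a barrier is counted from the minimum at the reactant end of the path. How high is the pass? The calculation gives a barrier of 29.1 kcal/mol in electronic energy above the minimum at the reactant end of the path at ωB97M-V/def2-TZVP//B3LYP-D3(BJ)/def2-SVP in the gas phase. The blind forecast of 21.0 kcal/mol for the barrier in electronic energy above the minimum at the reactant end of the path at ωB97M-V/def2-TZVP//B3LYP-D3(BJ)/def2-SVP in the gas phase was 8.1 kcal/mol too low. And the balance of the whole step? Here the computed value is a reaction energy of -0.9 kcal/mol in electronic energy between the minima at the two ends of the path at ωB97M-V/def2-TZVP//B3LYP-D3(BJ)/def2-SVP in the gas phase. How many stages do you need to draw? The path has a single stage.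

Turn to the forming bond. The optimised transition state has a C9-N6 distance of 2.15 Å at the transition state. The forecast of 2.15 Å for C9-N6 was exactly right, which counts as a hit. In the closed ring you then find a C9-N6 distance of 1.50 Å at the product end of the path.

How far have the bonds come at the saddle point? By bond order is meant the Wiberg bond order in the IAO basis, by charge the IAO charge, at B3LYP-D3(BJ)/def2-SVP. Along the chain the transition state shows a bond order of 0.42 for C9-N6 at the transition state, with a bond order of 1.46 for C2-C3 and a bond order of 1.31 for C9-C2. Beside them stands a bond order of 2.09 for N1-N6. C9-N6 stands at 41% of its change in bond order. The blind forecast that the transition state would be central holds: the transition state is central.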